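`C[S@:3](=[O:8])[C@:4]1(C2CCCC2)CC[CH2:7]1`

Start with the sulfur. S3 carries a methyl group and the oxygen O8, and it sits on C4, a carbon of a four-membered ring that also bears a cyclopentyl group. Beside C4 in that ring stands C7, a ring carbon with the hydrogen H7 on it. So the oxygen on sulfur and the hydrogen on the neighbouring ring carbon are the atoms to watch.

The step as drawn is `C[S@:3](=[O:8])[C@:4]1(C2CCCC2)CC[CH2:7]1>>C[S:3][OH:8].C1CCC([C:4]2=[CH:7]CC2)C1`. As drawn, from left to right, this step is a sulfoxide syn elimination. Reading one side against the other, H7-O8 forms, H7-C7 breaks and C4-S3 breaks, while C7-C4 rises to a double bond and S3-O8 drops to a single bond. The sulfur leaves with its methyl group and with O8, which now holds the former H7. The four-membered ring stays on the other side, with the cyclopentyl group still on C4.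

The saddle point and the minima on both sides were optimised at B3LYP-D3(BJ)/def2-SVP, and every other level here is a single point on those structures. Two things are open. How high is the barrier for this one saddle point, and how far does that number differ from level to level?

What follows is electronic energy at B3LYP-D3(BJ)/def2-SVP in the gas phase, with each barrier counted from the reactant at its lowest located minimum, wherever nothing else is named. The climb to the saddle point comes out as a barrier of 26.3 kcal/mol above the reactant at its lowest located minimum, in electronic energy at B3LYP-D3(BJ)/def2-SVP in the gas phase. Between the two sides the calculation places a 17.7 kcal/mol reaction energy between the separate, relaxed molecules of the two sides, in electronic energy at B3LYP-D3(BJ)/def2-SVP in the gas phase.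

What happens when only the basis set changes? Here the saddle point stands at a barrier of 32.7 kcal/mol above the reactant at its lowest located minimum, in electronic energy at B3LYP-D3(BJ)/def2-TZVP//B3LYP-D3(BJ)/def2-SVP in the gas phase. The two sides are separated by a 22.1 kcal/mol reaction energy between the separate, relaxed molecules of the two sides, in electronic energy at B3LYP-D3(BJ)/def2-TZVP//B3LYP-D3(BJ)/def2-SVP in the gas phase. In electronic energy in the gas phase, the change from B3LYP-D3(BJ)/def2-SVP to B3LYP-D3(BJ)/def2-TZVP//B3LYP-D3(BJ)/def2-SVP raises the barrier, counted from the reactant at its lowest located minimum, by 6.4 kcal/mol.

Now take another functional and another basis set at once. The climb comes out as a barrier of 32.8 kcal/mol above the reactant at its lowest located minimum, in electronic energy at M06-2X/6-311+G(d,p)//B3LYP-D3(BJ)/def2-SVP in the gas phase. For the two sides the calculation has a 15.6 kcal/mol reaction energy between the separate, relaxed molecules of the two sides, in electronic energy at M06-2X/6-311+G(d,p)//B3LYP-D3(BJ)/def2-SVP in the gas phase. In electronic energy in the gas phase, the change from B3LYP-D3(BJ)/def2-SVP to M06-2X/6-311+G(d,p)//B3LYP-D3(BJ)/def2-SVP raises the barrier, counted from the reactant at its lowest located minimum, by 6.5 kcal/mol.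

One more level remains, which brings a third functional and uses the basis set of the second level. What does it give for the same saddle point? The answer is a barrier of 38.2 kcal/mol above the reactant at its lowest located minimum, in electronic energy at ωB97X-D/def2-TZVP//B3LYP-D3(BJ)/def2-SVP in the gas phase. The two sides stand at a 23.3 kcal/mol reaction energy between the separate, relaxed molecules of the two sides, in electronic energy at ωB97X-D/def2-TZVP//B3LYP-D3(BJ)/def2-SVP in the gas phase. In electronic energy in the gas phase, the change from B3LYP-D3(BJ)/def2-SVP to ωB97X-D/def2-TZVP//B3LYP-D3(BJ)/def2-SVP raises the barrier, counted from the reactant at its lowest located minimum, by 11.9 kcal/mol.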